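`C=CC[N:3]=[N+:4]=[N-:1].c1coc(C[C:6]#[CH:9])n1`

When the group on N3 of an azide is changed across six members, how high is the barrier to the triazole, and which other computed quantity changes from member to member beside it?

All six members are one cycloaddition, drawn here for the allyl member: `C=CC[N:3]=[N+:4]=[N-:1].c1coc(C[C:6]#[CH:9])n1>>C=CC[n:3]1[n:4][n:1][cH:9][c:6]1Cc1ncco1`. The partner of every azide is the same alkyne, `[CH:9]#[C:6]Cc1ncco1`. Its terminal carbon is C9, and its inner carbon C6 bears a methylene that leads to a five-membered ring holding one oxygen and one nitrogen. Two bonds form in every member, N3-C6 and N1-C9, and the chain of N3, N4 and N1 closes with C6 and C9 into the five-membered ring of the product, `C=CC[n:3]1[n:4][n:1][cH:9][c:6]1Cc1ncco1`. In that ring N3 is bonded to C6, so the group on N3 and the methylene on C6 stand on neighbouring ring atoms.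

The one thing that varies sits directly on a reacting atom, N3. The six azides are the allyl `C=CC[N:3]=[N+:4]=[N-:1]`, the methoxymethyl `COC[N:3]=[N+:4]=[N-:1]`, the isopropyl `CC(C)[N:3]=[N+:4]=[N-:1]`, the vinyl `C=C[N:3]=[N+:4]=[N-:1]`, the ethyl `CC[N:3]=[N+:4]=[N-:1]` and the methyl `C[N:3]=[N+:4]=[N-:1]`. Methyl, ethyl and isopropyl hold only carbon and hydrogen, all saturated, and the carbon on N3 carries none, one or two further carbons. Allyl and methoxymethyl each put a methylene on N3, with a double bond or an oxygen directly beyond it. In vinyl the double bond starts at the carbon on N3.

Now the climb itself. Energies are given in electronic energy at ωB97M-V/def2-TZVP//B3LYP-D3(BJ)/def2-SVP in the gas phase and a barrier is counted from the separated molecules, unless something else is named. Taking two of the groups with a methylene on N3, the barrier in electronic energy above the separated molecules at ωB97M-V/def2-TZVP//B3LYP-D3(BJ)/def2-SVP in the gas phase for the allyl member, 16.5 kcal/mol, and that for the methoxymethyl member, 17.1 kcal/mol, are about the same. Alongside these stands a 17.1 kcal/mol barrier in electronic energy above the separated molecules at ωB97M-V/def2-TZVP//B3LYP-D3(BJ)/def2-SVP in the gas phase for the isopropyl member. Among the remaining groups, the barrier in electronic energy above the separated molecules at ωB97M-V/def2-TZVP//B3LYP-D3(BJ)/def2-SVP in the gas phase for the ethyl member, 17.0 kcal/mol, is lower than that for the vinyl member, 18.1 kcal/mol. The last barrier to place is a 17.6 kcal/mol barrier in electronic energy above the separated molecules at ωB97M-V/def2-TZVP//B3LYP-D3(BJ)/def2-SVP in the gas phase for the methyl member. The six values cover a range of 1.6 kcal/mol between the lowest and the highest value of the barrier in electronic energy above the separated molecules at ωB97M-V/def2-TZVP//B3LYP-D3(BJ)/def2-SVP in the gas phase in the series.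

What, then, changes beside the barrier? The reaction energy is the quantity to take up next. The ring closures come out with a reaction energy for the allyl member of -78.1 kcal/mol in electronic energy between the separate, relaxed molecules of the two sides at ωB97M-V/def2-TZVP//B3LYP-D3(BJ)/def2-SVP in the gas phase and a reaction energy for the ethyl member of -78.1 kcal/mol in electronic energy between the separate, relaxed molecules of the two sides at ωB97M-V/def2-TZVP//B3LYP-D3(BJ)/def2-SVP in the gas phase. Next come a reaction energy for the isopropyl member of -77.4 kcal/mol in electronic energy between the separate, relaxed molecules of the two sides at ωB97M-V/def2-TZVP//B3LYP-D3(BJ)/def2-SVP in the gas phase and a reaction energy for the methyl member of -77.3 kcal/mol in electronic energy between the separate, relaxed molecules of the two sides at ωB97M-V/def2-TZVP//B3LYP-D3(BJ)/def2-SVP in the gas phase. The set is completed by a reaction energy for the methoxymethyl member of -76.9 kcal/mol in electronic energy between the separate, relaxed molecules of the two sides at ωB97M-V/def2-TZVP//B3LYP-D3(BJ)/def2-SVP in the gas phase and a reaction energy for the vinyl member of -73.5 kcal/mol in electronic energy between the separate, relaxed molecules of the two sides at ωB97M-V/def2-TZVP//B3LYP-D3(BJ)/def2-SVP in the gas phase.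

The two new bonds, N3-C6 and N1-C9, are the next thing to ask about: how long is each at the saddle point, and how far has each come? The charges are IAO charges and the bond orders are of Wiberg's kind, in the IAO basis, at B3LYP-D3(BJ)/def2-SVP. The calculation finds N3-C6 at 2.19 Å and N1-C9 at 2.16 Å at the transition state of the allyl member, and N1-C9 and N3-C6 are about equally far along at the transition state of the allyl member. Turning to the saturated groups, N1-C9 at the transition state of the methyl member, 2.14 Å, is shorter than N3-C6, 2.21 Å, and at the transition state of the methyl member, N1-C9 and N3-C6 are about equally far along. Two further pairs of distances belong here: N1-C9 at the transition state of the ethyl member, 2.12 Å, is shorter than N3-C6, 2.23 Å, and N1-C9 at the transition state of the isopropyl member, 2.12 Å, is shorter than N3-C6, 2.22 Å. With the oxygen in the group, N1-C9 at the transition state of the methoxymethyl member, 2.12 Å, is shorter than N3-C6, 2.22 Å. Where the double bond starts at the carbon on N3, N3-C6 at the transition state of the vinyl member, 2.24 Å, is longer than N1-C9, 2.11 Å. As for the place of the saddle point on the path, the transition state is early in all six members.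

One quantity remains: the charge on N3, the atom that carries the varied group. The computed charges begin with -0.21 e on N3 at the transition state of the allyl member, -0.21 e on N3 at the transition state of the methyl member and -0.19 e on N3 at the transition state of the vinyl member. The set closes with -0.24 e on N3 at the transition state of the methoxymethyl member, -0.22 e on N3 at the transition state of the isopropyl member and -0.22 e on N3 at the transition state of the ethyl member.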